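On seeing `[N:8]#[C:9][C@H:4](N)CN` beside `[C-:9]#[N+:8][C@H:4](N)CN`, the forecaster pictured a shift of the stereocentre C4 across the cyano group. The drawn structures show what has to happen. C4 carries an amino group, an aminomethyl group and the cyano group. The C4-C9 bond breaks, the C4-N8 bond forms, and the triple bond between C9 and N8 is drawn on both sides of the arrow. With its labels the step reads `NC[C@@H:4](N)[C:9]#[N:8]>>NC[C@@H:4](N)[N+:8]#[C-:9]`. The three reacting atoms make up a ring of three at the transition state.

The forecaster reasoned that C4 would sit side-on to the cyanide unit at the saddle point, partly bonded to both of its atoms. It expected the migrating carbon to carry positive charge there and the cyanide unit to carry negative charge. The amino group on C4 should, in the forecaster's view, give its lone pair to that carbon and thereby take something off the barrier. The second amino group was expected to do little electronically. The forecaster thought that the isocyano product would be less stable than the nitrile, since the product carries formal charges. Counted from the nitrile side, the barrier should therefore be that of the harder direction, and the forecaster expected the help of the amino group to remove only a part of it. From the same energy argument the forecaster inferred that the transition state should look like the product. The breaking bond should then be stretched beyond a normal single bond, and the forming bond should already be the closer contact, with C4 expected to stand nearer to N8 than to C9.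

The geometry comes before any energy. The path starts with C4-C9 at 1.48 Å at the reactant end of the path and ends with C4-N8 at 1.44 Å at the product end of the path. Between these two minima the calculation locates a saddle point with a single imaginary frequency of 258i cm-1, and its distances are 2.21 Å for C4-N8 and 2.18 Å for C4-C9 at the transition state. In the motion that belongs to this frequency, C4-C9 makes up 59% of the stretching of the two forming and breaking bonds in the imaginary mode, and C4-N8 makes up 41% of the stretching of the two forming and breaking bonds in the imaginary mode.

How far has each bond changed at that point? A convention is needed for the answer: by bond order is meant the Wiberg bond order in the IAO basis, by charge the IAO charge, at B3LYP-D3(BJ)/def2-SVP. The calculation gives a C4-C9 bond order of 0.28 at the transition state and a C4-N8 bond order of 0.23. Expressed as progress, C4-C9 stands at 74% of its change in bond order, whereas C4-N8 stands at 23% of its change in bond order. As for the sequence, along the path C4-N8 lags behind C4-C9, and along the path the bonds change in one stage. For the pair of bonds as a whole, on average the two forming and breaking bonds stand at 48% of their change in bond order at the transition state.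

The charges speak to the picture of a cyanide unit set against the migrating carbon. In the nitrile the calculation finds -0.02 e on C4 at the reactant end of the path, 0.10 e on C9 and -0.23 e on N8. At the saddle point it finds 0.15 e on C4 at the transition state, -0.25 e on C9 and -0.33 e on N8.

Only now do the energies enter, and they need their own convention: the level is M06-2X/def2-TZVP//B3LYP-D3(BJ)/def2-SVP in the gas phase and the energies are given in electronic energy, unless something else is named; a barrier is counted from the minimum at the reactant end of the path. The calculation gives a reaction energy of 16.0 kcal/mol in electronic energy between the minima at the two ends of the path at M06-2X/def2-TZVP//B3LYP-D3(BJ)/def2-SVP in the gas phase. What is shown about the dependence of the barrier on the functional is confined to single points: on this one geometry the barrier in electronic energy above the minimum at the reactant end of the path in the gas phase comes to 49.9 kcal/mol at B3LYP-D3(BJ)/def2-SVP, 48.0 kcal/mol at ωB97M-V/def2-TZVP and 49.6 kcal/mol at M06-2X/def2-TZVP.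

The four commitments of the forecast can now be taken one by one. On the height of the climb, the blind forecast of 57.0 kcal/mol for the barrier in electronic energy above the minimum at the reactant end of the path at M06-2X/def2-TZVP//B3LYP-D3(BJ)/def2-SVP in the gas phase came out 7.4 kcal/mol too high. On the distance from C4 to the nitrogen atom, the blind forecast of 1.80 Å for C4-N8 at the transition state came out 0.41 Å too short. On the distance from C4 to the carbon atom that it leaves, the forecast of 1.95 Å for C4-C9 came out 0.23 Å too short. On the place of the saddle point along the path, the blind forecast that the transition state would be late does not hold: the saddle point is central.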